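`FC(F)(F)[C:5]#[N+:3][O-:7].[CH2:2]=[S:9]`

C5-S9 and O7-C2 are the two bonds to make in `FC(F)(F)[C:5]#[N+:3][O-:7].[CH2:2]=[S:9]>>FC(F)(F)[C:5]1=[N:3][O:7][CH2:2][S:9]1`. As drawn, S9-C2 drops to a single bond, and C5-N3 is drawn triple on the left and double on the right. The trifluoromethyl group stays on C5 throughout. C5, N3, O7, C2 and S9 end up in a ring of five atoms. As drawn, from left to right, this step is a 1,3-dipolar cycloaddition of a nitrile oxide to a thiocarbonyl group.

Open questions for later me: how high is this step, and which number do I mean when I write "the barrier"? There is one saddle point and several kinds of energy, so how far does each kind move the figure? And where does the step end up?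

The level is ωB97M-V/def2-TZVP//B3LYP-D3(BJ)/def2-SVP in the gas phase and the energies are given in electronic energy, unless something else is named; a barrier is counted from the separated molecules. My starting figure is the plain one: the calculation finds a 2.8 kcal/mol barrier in electronic energy above the separated molecules at ωB97M-V/def2-TZVP//B3LYP-D3(BJ)/def2-SVP in the gas phase.

Zero-point energy is the next term on the list. Zero-point energy is the vibrational energy that a structure keeps even in its lowest vibrational state. With this term included, the step has a 3.9 kcal/mol barrier in electronic energy with zero-point energy above the separated molecules at ωB97M-V/def2-TZVP//B3LYP-D3(BJ)/def2-SVP in the gas phase. Going from electronic energy to electronic energy with zero-point energy at B3LYP-D3(BJ)/def2-SVP in the gas phase raises the barrier, counted from the separated molecules, by 1.1 kcal/mol.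

Now enthalpy. Here the saddle point comes with a 3.2 kcal/mol barrier in enthalpy above the separated molecules at ωB97M-V/def2-TZVP//B3LYP-D3(BJ)/def2-SVP in the gas phase. Going from electronic energy to enthalpy at B3LYP-D3(BJ)/def2-SVP in the gas phase moves the barrier, counted from the separated molecules, by 0.4 kcal/mol, which counts as about the same.

Next on the list, the step shows a 14.8 kcal/mol barrier in free energy (harmonic, 1 atm) above the separated molecules at ωB97M-V/def2-TZVP//B3LYP-D3(BJ)/def2-SVP in the gas phase. Going from electronic energy to free energy (harmonic, 1 atm) at B3LYP-D3(BJ)/def2-SVP in the gas phase raises the barrier, counted from the separated molecules, by 12.0 kcal/mol.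

Next come the low modes, handled after Grimme, and the calculation arrives at a 15.2 kcal/mol barrier in free energy (low modes after Grimme, 1 atm) above the separated molecules at ωB97M-V/def2-TZVP//B3LYP-D3(BJ)/def2-SVP in the gas phase. Going from electronic energy to free energy (low modes after Grimme, 1 atm) at B3LYP-D3(BJ)/def2-SVP in the gas phase raises the barrier, counted from the separated molecules, by 12.4 kcal/mol.

The standard state is the last switch. For the harmonic treatment, the step has a 12.9 kcal/mol barrier in free energy (harmonic, 1 M) above the separated molecules at ωB97M-V/def2-TZVP//B3LYP-D3(BJ)/def2-SVP in the gas phase. Going from electronic energy to free energy (harmonic, 1 M) at B3LYP-D3(BJ)/def2-SVP in the gas phase raises the barrier, counted from the separated molecules, by 10.1 kcal/mol. With the Grimme treatment, the entry becomes a 13.3 kcal/mol barrier in free energy (low modes after Grimme, 1 M) above the separated molecules at ωB97M-V/def2-TZVP//B3LYP-D3(BJ)/def2-SVP in the gas phase. Going from electronic energy to free energy (low modes after Grimme, 1 M) at B3LYP-D3(BJ)/def2-SVP in the gas phase raises the barrier, counted from the separated molecules, by 10.5 kcal/mol.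

That leaves the end of the path, the finished ring. The path shows a reaction energy in electronic energy between the minima at the two ends of the path at B3LYP-D3(BJ)/def2-SVP in the gas phase that comes to -41.6 kcal/mol. The calculation also finds a reaction energy in electronic energy between the minima at the two ends of the path at ωB97M-V/def2-TZVP//B3LYP-D3(BJ)/def2-SVP in the gas phase that comes to -51.2 kcal/mol.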